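`COc1ccc([SiH2:3][CH2:7]/[CH:4]=[CH:2]/C)cc1`

Start with what stands around the reacting atoms, and assume nothing beyond it. Si3 carries two hydrogens and a methoxyphenyl ring, and it is bonded to the methylene carbon C7. C7 is bonded to C4, C4 is double-bonded to C2, and C2 bears a methyl group. The step as drawn is `COc1ccc([SiH2:3][CH2:7]/[CH:4]=[CH:2]/C)cc1>>COc1ccc([SiH2:3][C@H:2](C)[CH:4]=[CH2:7])cc1`. As drawn, from left to right, this step is a 1,3-silyl shift of an allylsilane. On the right-hand side, Si3 is bonded to the methyl-bearing carbon C2, and C7 is now a terminal carbon. So Si3-C2 forms and Si3-C7 breaks, while C7-C4 rises to a double bond and C4-C2 drops to a single bond.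

The drawing stops there. How high is the saddle point between these two minima, what separates the two sides, and how much of each answer belongs to the level of theory? The saddle point and the minima on both sides were optimised at B3LYP-D3(BJ)/def2-SVP in the gas phase, and each other level here is a single point on those structures.

Energies are given in electronic energy at B3LYP-D3(BJ)/def2-SVP in the gas phase, unless something else is named, and a barrier is counted from the reactant at its lowest located minimum. The calculation finds a barrier in electronic energy above the reactant at its lowest located minimum at B3LYP-D3(BJ)/def2-SVP in the gas phase that comes to 48.5 kcal/mol. Between the two sides stands a 3.8 kcal/mol reaction energy in electronic energy between the separate, relaxed molecules of the two sides at B3LYP-D3(BJ)/def2-SVP in the gas phase.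

Is that barrier tied to one level? Begin with the same basis set, where the step has a barrier in electronic energy above the reactant at its lowest located minimum at B3LYP/def2-SVP//B3LYP-D3(BJ)/def2-SVP in the gas phase that comes to 49.0 kcal/mol. The two sides now show a 4.6 kcal/mol reaction energy in electronic energy between the separate, relaxed molecules of the two sides at B3LYP/def2-SVP//B3LYP-D3(BJ)/def2-SVP in the gas phase. Set against B3LYP-D3(BJ)/def2-SVP, B3LYP/def2-SVP//B3LYP-D3(BJ)/def2-SVP moves the barrier, counted from the reactant at its lowest located minimum, by 0.5 kcal/mol, which counts as about the same, both in electronic energy in the gas phase.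

Now the basis set changes and the functional of the geometry stays. That single point yields a barrier in electronic energy above the reactant at its lowest located minimum at B3LYP-D3(BJ)/def2-TZVP//B3LYP-D3(BJ)/def2-SVP in the gas phase that comes to 47.2 kcal/mol. Its counterpart for the two sides is a 3.5 kcal/mol reaction energy in electronic energy between the separate, relaxed molecules of the two sides at B3LYP-D3(BJ)/def2-TZVP//B3LYP-D3(BJ)/def2-SVP in the gas phase. Set against B3LYP-D3(BJ)/def2-SVP, B3LYP-D3(BJ)/def2-TZVP//B3LYP-D3(BJ)/def2-SVP lowers the barrier, counted from the reactant at its lowest located minimum, by 1.3 kcal/mol, both in electronic energy in the gas phase.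

What does a second functional give? The computed figure is a barrier in electronic energy above the reactant at its lowest located minimum at M06-2X/6-31G(d)//B3LYP-D3(BJ)/def2-SVP in the gas phase that comes to 45.8 kcal/mol. Beside it stands a 3.5 kcal/mol reaction energy in electronic energy between the separate, relaxed molecules of the two sides at M06-2X/6-31G(d)//B3LYP-D3(BJ)/def2-SVP in the gas phase. Set against B3LYP-D3(BJ)/def2-SVP, M06-2X/6-31G(d)//B3LYP-D3(BJ)/def2-SVP lowers the barrier, counted from the reactant at its lowest located minimum, by 2.7 kcal/mol, both in electronic energy in the gas phase.

Keep that functional and change the basis set once more. The step then has a barrier in electronic energy above the reactant at its lowest located minimum at M06-2X/def2-TZVP//B3LYP-D3(BJ)/def2-SVP in the gas phase that comes to 44.6 kcal/mol. For the two sides there is a 3.3 kcal/mol reaction energy in electronic energy between the separate, relaxed molecules of the two sides at M06-2X/def2-TZVP//B3LYP-D3(BJ)/def2-SVP in the gas phase. Set against B3LYP-D3(BJ)/def2-SVP, M06-2X/def2-TZVP//B3LYP-D3(BJ)/def2-SVP lowers the barrier, counted from the reactant at its lowest located minimum, by 3.9 kcal/mol, both in electronic energy in the gas phase.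

One functional remains to be asked. Its single point brings a barrier in electronic energy above the reactant at its lowest located minimum at ωB97M-V/def2-TZVP//B3LYP-D3(BJ)/def2-SVP in the gas phase that comes to 45.9 kcal/mol. The two sides come with a 3.2 kcal/mol reaction energy in electronic energy between the separate, relaxed molecules of the two sides at ωB97M-V/def2-TZVP//B3LYP-D3(BJ)/def2-SVP in the gas phase. Set against B3LYP-D3(BJ)/def2-SVP, ωB97M-V/def2-TZVP//B3LYP-D3(BJ)/def2-SVP lowers the barrier, counted from the reactant at its lowest located minimum, by 2.6 kcal/mol, both in electronic energy in the gas phase.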